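Question: the hemiaminal `[CH3:7][NH:8][CH2:6][OH:4]` can give a formamide and dihydrogen, or an imine and methanol; which bonds change in each channel, how far have they come at each saddle point, and what separates the two barriers?

Read the drawn structure. C6 is a methylene carbon that carries the hydroxyl oxygen O4 on one side and the nitrogen N8 on the other. N8 bears one hydrogen and the methyl carbon C7. O4 bears the hydrogen H4, and H6 is one of the two hydrogens on C6. With labels for channel 2 the reactant reads `CN[CH2:6][OH:4]`, and for channel 1 it reads `[OH:4][CH2:6][NH:8][CH3:7]`.

Channel 2 is `CN[CH2:6][OH:4]>>CN[CH:6]=[O:4].[H][H]`. Here H4-H6 forms, C6-H6 breaks, O4-H4 breaks, and C6-O4 rises to a double bond. The reacting atoms form a ring of four atoms at the transition state. The products are `CNC=O` and `[H][H]`.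

Channel 1 is `[OH:4][CH2:6][NH:8][CH3:7]>>[NH:8]=[CH2:6].[OH:4][CH3:7]`. Here C7-O4 forms, C7-N8 breaks, C6-O4 breaks, and C6-N8 rises to a double bond. Again the reacting atoms form a ring of four atoms at the transition state. The products are `C=N` and `CO`.

What would one expect from the structures alone? The forecaster reasoned that the decisive point is what is handed over. In channel 1 a saturated methyl carbon would have to bridge two heteroatoms, and the forecaster thought that such a carbon tolerates a bridging arrangement poorly. It reasoned that breaking the polar carbon-oxygen bond would add further cost. In channel 2 the moving atoms are hydrogens, which the forecaster expected to tolerate a bridged, stretched arrangement better. The forecaster argued that the nitrogen lone pair next to C6 would support the forming carbonyl group. It reasoned that the stabilised amide product would pull the saddle point down as well. The forecaster expected dihydrogen loss to be costly all the same.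

For the energies, barriers are counted from the reactant as the data set optimised it on its own; unless something else is named they are given in electronic energy, in the gas phase, at B3LYP-D3/TZVP. The energies are the RGD1 data set's own, at B3LYP-D3/TZVP; the set assigned each saddle point to its reaction with a trained classifier and reports no path followed from any of them at a DFT level; bond orders and charges are ours, at B3LYP-D3(BJ)/def2-SVP on the data set's geometries. On which barrier lies below the other: the blind forecast that channel 2 would have the lower barrier holds: the barrier in electronic energy at B3LYP-D3/TZVP in the gas phase (above the reactant as the data set optimised it on its own) on channel 1, 90.3 kcal/mol, is higher than that on channel 2, 71.5 kcal/mol. As to the size of the gap, the blind forecast of 12.0 kcal/mol for the gap by which channel 2 would lie below the other, both barriers taken in electronic energy at B3LYP-D3/TZVP in the gas phase (above the reactant as the data set optimised it on its own), came out 6.8 kcal/mol too small.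

Side by side, the barrier in electronic energy at B3LYP-D3/TZVP in the gas phase (above the reactant as the data set optimised it on its own) of channel 2 lies 18.8 kcal/mol below that of channel 1. No winner is named among these channels: the data set holds further channels from this reactant that are not told here.

Next the two product sides. In the calculation, the reaction energy in electronic energy at B3LYP-D3/TZVP in the gas phase (between the molecules of the two sides, each as the data set optimised it on its own) on channel 2, 3.3 kcal/mol, is lower than that on channel 1, 20.7 kcal/mol.

Now the saddle points themselves; by bond order is meant the Wiberg bond order in the IAO basis, by charge the IAO charge, at B3LYP-D3(BJ)/def2-SVP on the data set's geometries. On their position, the transition state is central in both channels. For the mean progress of the bonds, the mean share of their change in bond order that the three forming and breaking bonds have made at the transition state of channel 1, 43%, and that at the transition state of channel 2, 47%, are about the same.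

The spread among the individual bonds is the next question. Within channel 2, at the transition state of channel 2, C6-H6 is further along than H4-H6, and at the transition state of channel 2, O4-H4 is less advanced than C6-H6. Within channel 1, C7-N8 is further along than C6-O4 at the transition state of channel 1. As one figure for each channel, the synchronicity at the transition state of channel 2, 0.70, is smaller than that at the transition state of channel 1, 0.84.

Finally the charges on the four ring atoms. The ring of channel 2 carries -0.48 e on H6 at the transition state of channel 2, 0.30 e on C6 and -0.51 e on O4. Its fourth atom shows 0.30 e on H4. The ring of channel 1 carries -0.23 e on C7 at the transition state of channel 1, -0.58 e on N8 and 0.04 e on C6. Its fourth atom shows -0.47 e on O4.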